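We stand at the reactant end of the path, with the two molecules as drawn and every bond still in place. Here is the reaction on the board: `C[N-:3][N+:5]#[C:1]C(F)(F)F.COC(=O)CC[C:8]#[CH:4]>>COC(=O)CC[c:8]1[n:3](C)[n:5][c:1](C(F)(F)F)[cH:4]1`. As drawn, from left to right, this step is a 1,3-dipolar cycloaddition of a nitrile imine to an alkyne.

Take the molecule on the left, `C[N-:3][N+:5]#[C:1]C(F)(F)F`. A methyl group is bonded to N3, N3 is joined to N5, N5 is joined to C1 by a triple bond, and C1 carries the trifluoromethyl group. N3 bears the negative formal charge and N5 the positive one. Now its partner, `[CH:4]#[C:8]CCC(=O)OC`. C4 and C8 share a triple bond, C4 carries a hydrogen, and C8 carries a chain of two methylene groups that ends in the methyl ester.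

Next we read the right side of the board, `COC(=O)CC[c:8]1[cH:4][c:1](C(F)(F)F)[n:5][n:3]1C`. The drawn product has a ring of five atoms, N3, N5, C1, C4 and C8, and neither formal charge remains. Two bonds form: C1-C4 and N3-C8. The trifluoromethyl group stays on C1, the methyl group on N3, the chain on C8 and the hydrogen on C4. C1-N5 and C4-C8 are drawn as triple bonds on the left and as ring bonds on the right.

Now we fix our terms. The level here is B3LYP-D3(BJ)/def2-SVP in the gas phase and the kind of energy electronic energy, save where another is named; a barrier is measured from the complex of the two partners. The bond orders are of Wiberg's kind, in the IAO basis and the charges are IAO charges.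

What does the calculation give for the pairs C1 and C4, N3 and C8, at the opening of the stretch? 3% of the way along the stretch of the path in which the bonds change the electronic energy at B3LYP-D3(BJ)/def2-SVP in the gas phase lies 8.6 kcal/mol above the complex of the two partners; C1-C4 measures 2.52 Å (bond order 0.09), N3-C8 measures 2.72 Å (0.06).

Where does the transition state lie? The transition state lies at 18% of the stretch of the path in which the bonds change.

How far have the bond changes come at that saddle point? Judged by how far the bond changes have come at the transition state, 14% on average (under 40% early, over 60% late), the transition state is early; the per cent of the stretch says where it lies on the way, which is another measure. The path runs in one stage.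

How high is the saddle point? For this climb we find a 10.6 kcal/mol barrier at B3LYP-D3(BJ)/def2-SVP in the gas phase, in electronic energy, above the complex of the two partners. Beside it we write a 12.4 kcal/mol barrier at ωB97M-V/def2-TZVP//B3LYP-D3(BJ)/def2-SVP in the gas phase, in electronic energy, above the complex of the two partners.

What does the calculation give for C1-C4 and N3-C8 at the close of the stretch? 99% of the way along the stretch of the path in which the bonds change the electronic energy at B3LYP-D3(BJ)/def2-SVP in the gas phase lies 93.5 kcal/mol below the complex of the two partners; C1-C4 measures 1.45 Å (bond order 1.27), N3-C8 measures 1.44 Å (1.19).

From the point at 99% of that stretch the energy has 16.6 kcal/mol yet to fall to the minimum at the product end of the path. The calculation gives a reaction energy of -110.1 kcal/mol at B3LYP-D3(BJ)/def2-SVP in the gas phase, in electronic energy, between the minima at the two ends of the path.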